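How far apart do two kinds of calculation put the barrier of this step, and what should I allow for on a next step of its class?

Start from the drawing, `C=[N:9][CH2:3][O:5][CH:7](C)C>>C=[N:9][CH:7](C)C.[O:5]=[CH2:3]`: C7 carries two methyl groups and one hydrogen, and C3 is a methylene carbon with O5 on one side and N9 on the other. A carbon-nitrogen bond forms, a carbon-nitrogen bond breaks, a carbon-oxygen bond breaks and a carbon-oxygen single bond becomes a double bond: this pattern the step shares with the other members of its class, steps that start from one molecule, all from two public data sets, all recomputed alike. The class takes in which changing bonds share an atom and leaves out all else in a structure; in size the members go up to 10 non-hydrogen atoms.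

The reactant is one open chain, an ether whose oxygen O5 links the isopropyl carbon C7 to C3. Beyond C3 the chain ends in an imine: N9 is joined to C3 by a single bond and to a terminal methylene group by a double bond. No atom carries a formal charge as drawn. In the step, C7-O5 breaks and C3-N9 breaks. C7-N9 is the new bond, and C3-O5 rises to a double bond. At the saddle point the reacting atoms C3, O5, C7 and N9 form a ring of four atoms. One molecule becomes two: an imine with the isopropyl group now on N9, and formaldehyde, in which C3 bears its two hydrogens and O5.

Counted from the minimum at the reactant end of the path: electronic energies, gas phase, geometries from B3LYP-D3(BJ)/def2-SVP throughout. -3.7 kcal/mol: by so much this step's barrier moves from M06-2X/def2-TZVP, 77.0 kcal/mol, to ωB97M-V/def2-TZVP, 73.3 kcal/mol. For that change the class's median is -2.5 kcal/mol over 128 steps computed alike; eight of ten lie between -3.8 kcal/mol and -1.5 kcal/mol; this step lies inside that span. What carries over to a next step computed alike is the barrier at M06-2X/def2-TZVP plus the class's median, with an allowance of 1.3 kcal/mol, as an estimate of the barrier at ωB97M-V/def2-TZVP: it held in eight of ten or more of these steps. This step itself: 77.0 kcal/mol at M06-2X/def2-TZVP against 73.3 kcal/mol at ωB97M-V/def2-TZVP, 3.7 kcal/mol apart; with the median added 74.5 kcal/mol, 1.2 kcal/mol apart: within the allowance. This step is itself among the 128 steps counted.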